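How high is the barrier for `C[C:8](C(C(F)(F)F)C(F)(F)F)([CH3:6])[N+:7](C)(C)[O-:1]>>C[C:8](C(C(F)(F)F)C(F)(F)F)=[CH2:6].C[N:7](C)[OH:1]`, and what does its transition state look like?

The forecaster thought that O1 would take H6 from C6 in a single step, with no intermediate on the way. Let us read the drawing with that thought in mind. N7 carries the positive charge, and its neighbours are two methyl groups, O1 and C8. O1 carries the negative charge. C8 bears no hydrogen: its substituents are N7, a methyl group, the methyl carbon C6, and a carbon that holds one hydrogen and two trifluoromethyl groups. H6 is one of the hydrogens on C6. Across the step H6-O1 forms, H6-C6 breaks and C8-N7 breaks, and C6-C8 rises to a double bond.

As drawn, from left to right, this step is a Cope elimination.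

Now take the estimate slowly, the way it was made from the structures alone. The forecaster reasoned that C8 would find relief from its heavy substitution as its bond to nitrogen lengthens. It reasoned that this relief would bring the barrier under that of a simpler parent. The two trifluoromethyl groups were thought to work the other way, by disfavouring positive character at C8. The forecaster argued that they would do limited harm, since the hydrogen transfer should run slightly ahead and leave some negative character on C6. It judged that an ordinary methyl hydrogen would neither raise nor lower the barrier notably. For the geometry, the forecaster expected a stretched C8-N7 bond at the transition state, since the substituted carbon should favour a loosened bond. It pictured H6 shared between C6 and O1, with the oxygen side somewhat shorter than an extended contact. It concluded that both changes would be partial, and that the transition state would sit in the middle of the path.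

Let us turn to the computed path. The setting, unless another is named: electronic energy, ωB97M-V/def2-TZVP//B3LYP-D3(BJ)/def2-SVP, the gas phase, with a barrier measured from the reactant at its lowest located minimum. For this step the calculation gives a 16.6 kcal/mol barrier in electronic energy above the reactant at its lowest located minimum at ωB97M-V/def2-TZVP//B3LYP-D3(BJ)/def2-SVP in the gas phase. The blind forecast of 28.0 kcal/mol for the barrier in electronic energy above the reactant at its lowest located minimum at ωB97M-V/def2-TZVP//B3LYP-D3(BJ)/def2-SVP in the gas phase lies 11.4 kcal/mol over the calculated value. Over the whole step, the energy balance is a reaction energy that comes to -9.5 kcal/mol in electronic energy between the separate, relaxed molecules of the two sides at ωB97M-V/def2-TZVP//B3LYP-D3(BJ)/def2-SVP in the gas phase.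

Now the geometry, bond by bond. Take the bond to nitrogen: the path starts with C8-N7 at 1.71 Å at the reactant end of the path and passes through C8-N7 at 2.27 Å at the transition state. The forecast of 2.15 Å for C8-N7 is 0.12 Å shorter than the calculated value and counts as a hit. Move on to the hydrogen, which has two partners to consider. On the carbon side, the path starts with H6-C6 at 1.10 Å at the reactant end of the path and passes through H6-C6 at 1.24 Å at the transition state. On the oxygen side, the new bond ends with H6-O1 at 0.97 Å at the product end of the path, and the saddle point has H6-O1 at 1.36 Å at the transition state. The forecast of 1.25 Å for H6-O1 is 0.11 Å shorter than the calculated value.

Lengths are one way of looking at this, and electron counts are another. Bond orders are Wiberg bond orders in the IAO basis and charges are IAO charges, at B3LYP-D3(BJ)/def2-SVP. Start with the two atoms of the old nitrogen-oxygen unit: O1 goes from -0.66 e on O1 at the reactant end of the path to -0.48 e on O1 at the transition state, and N7 goes from 0.26 e on N7 at the reactant end of the path to 0.11 e on N7 at the transition state. The saddle point itself shows an H6-O1 bond order of 0.33, an H6-C6 bond order of 0.57 and a C8-N7 bond order of 0.35. The carbon-carbon bond that ends up double stands at a C6-C8 bond order of 1.28.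

How far has each bond come? H6-O1 has made 36% of its change in bond order, and H6-C6 has made 36% of its change in bond order. H6-C6 and H6-O1 are about equally far along at the transition state, and along the path H6-C6 and H6-O1 change together. For the bond to nitrogen, C8-N7 has made 54% of its change in bond order at the transition state. The forecaster's guess that the hydrogen transfer would run slightly ahead does not hold: by this measure it lags behind the breaking of C8-N7. On average the three forming and breaking bonds stand at 42% of their change in bond order. Seen as a whole, the path runs in one stage. As for the look of the transition state, the blind forecast that the transition state would be central holds: the transition state is central.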